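In the diazo compound `COC(=O)[C:8](=[N+:7]=[N-:1])S(C)(=O)=O`, carbon C8 carries an ester group and a methylsulfonyl group and is joined to N7, which is joined to the terminal N1. In the alkyne `[CH:6]#[C:2]C(F)F`, C2 bears a difluoromethyl group and C6 bears hydrogen. The reaction as drawn is `COC(=O)[C:8](S(C)(=O)=O)=[N+:7]=[N-:1].FC(F)[C:2]#[CH:6]>>COC(=O)[C@@:8]1(S(C)(=O)=O)[N:7]=[N:1][CH:6]=[C:2]1C(F)F`. The step drawn here, read from left to right, is a 1,3-dipolar cycloaddition of a diazo compound to an alkyne. The bonds C8-C2 and N1-C6 form, so the product holds a ring of five atoms, and C8-N7 drops to a single bond while C2-C6 drops from a triple to a double bond. In that ring C8 keeps both the ester and the sulfonyl group.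

From these structures one would expect a dipole made electron-poor by the ester and the sulfonyl group. The forecaster reasoned that the difluoromethyl group would make the alkyne electron-poor too. Such a pair should be poorly matched and should lift the barrier above that of a simple diazo ester with a plain alkyne. The forecaster thought that the sulfonyl group at C8 would add to that cost at the bond to the substituted carbon C2. It judged that the free terminal carbon C6 would ease the approach. For the overall change, the forecaster expected the two new single bonds to release energy. It reasoned that the quaternary carbon C8 and a ring without special stabilisation would give some of that back.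

For what follows, energies are given in electronic energy at ωB97M-V/def2-TZVP//B3LYP-D3(BJ)/def2-SVP in the gas phase, unless something else is named, and a barrier is counted from the separated molecules. The calculation finds a barrier of 17.6 kcal/mol in electronic energy above the separated molecules at ωB97M-V/def2-TZVP//B3LYP-D3(BJ)/def2-SVP in the gas phase. The blind forecast of 17.0 kcal/mol for the barrier in electronic energy above the separated molecules at ωB97M-V/def2-TZVP//B3LYP-D3(BJ)/def2-SVP in the gas phase came out 0.6 kcal/mol too low, which counts as a hit.

Zero-point energy comes in next, with a barrier of 18.3 kcal/mol in electronic energy with zero-point energy above the separated molecules at ωB97M-V/def2-TZVP//B3LYP-D3(BJ)/def2-SVP in the gas phase. For enthalpy the saddle point shows a barrier of 17.9 kcal/mol in enthalpy above the separated molecules at ωB97M-V/def2-TZVP//B3LYP-D3(BJ)/def2-SVP in the gas phase. The harmonic treatment of free energy brings a barrier of 31.5 kcal/mol in free energy (harmonic, 1 atm) above the separated molecules at ωB97M-V/def2-TZVP//B3LYP-D3(BJ)/def2-SVP in the gas phase. The treatment of low modes after Grimme places the entropy of each vibration between that of a harmonic oscillator and that of a free rotor, the closer to the rotor the softer the vibration, while zero-point energy and enthalpy stay harmonic. That treatment yields a barrier of 32.3 kcal/mol in free energy (low modes after Grimme, 1 atm) above the separated molecules at ωB97M-V/def2-TZVP//B3LYP-D3(BJ)/def2-SVP in the gas phase. With the standard state changed, the harmonic treatment shows a barrier of 29.6 kcal/mol in free energy (harmonic, 1 M) above the separated molecules at ωB97M-V/def2-TZVP//B3LYP-D3(BJ)/def2-SVP in the gas phase, and the treatment after Grimme shows a barrier of 30.4 kcal/mol in free energy (low modes after Grimme, 1 M) above the separated molecules at ωB97M-V/def2-TZVP//B3LYP-D3(BJ)/def2-SVP in the gas phase.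

The zero of the count can move as well. The calculation also has a barrier of 25.6 kcal/mol in electronic energy above the complex of the two partners at ωB97M-V/def2-TZVP//B3LYP-D3(BJ)/def2-SVP in the gas phase. The same saddle point shows a barrier of 27.4 kcal/mol in free energy (harmonic, 1 atm) above the complex of the two partners at ωB97M-V/def2-TZVP//B3LYP-D3(BJ)/def2-SVP in the gas phase.

The path leads to a -42.5 kcal/mol reaction energy in electronic energy between the minima at the two ends of the path at ωB97M-V/def2-TZVP//B3LYP-D3(BJ)/def2-SVP in the gas phase. Beside it stands a -41.9 kcal/mol reaction energy in electronic energy between the minima at the two ends of the path at B3LYP-D3(BJ)/def2-SVP in the gas phase. The two sides as separate molecules show a -50.5 kcal/mol reaction energy in electronic energy between the separate, relaxed molecules of the two sides at ωB97M-V/def2-TZVP//B3LYP-D3(BJ)/def2-SVP in the gas phase. The blind forecast of -40.0 kcal/mol for the reaction energy in electronic energy between the separate, relaxed molecules of the two sides at ωB97M-V/def2-TZVP//B3LYP-D3(BJ)/def2-SVP in the gas phase came out 10.5 kcal/mol too high.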